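`[H]/N=[CH:8]/[CH:9]=[C:6]=N`

Let us start with the bonds. C8-H8 breaks and C6-H8 forms, and that is the whole of what is made and unmade as drawn: one hydrogen changes carbons. On the board the reactant is `[H]/N=[CH:8]/[CH:9]=[C:6]=N`, and the product is `[H]/N=[CH:6]\[CH:9]=[C:8]=N`. H8 starts on C8, the carbon that carries the imine nitrogen with its own hydrogen. C9 stands between C8 and C6, bonded to both. C6 is the carbon that is doubly bonded on each side, to C9 and to the terminal nitrogen. In the product the roles of the two carbons are exchanged. C8-C9, drawn single at the start, rises to a double bond. C9-C6, drawn double at the start, drops to a single bond. We also note that the two plain structures, `[H]/N=C/C=C=N` and `[H]/N=C\C=C=N`, differ only in the stereo marks about the imine end.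

At the saddle point the reacting atoms C8, H8, C6 and C9 form a ring of four atoms, with the hydrogen passing across C9 from one neighbour to the other.

Now the questions we want on the board. How high is the barrier for this hydrogen shift? What is the energy difference between two minima that look so alike? And how far does the barrier differ when other levels are applied to the same set of optimised geometries?

We need a convention for the energies: what follows is electronic energy at B3LYP-D3(BJ)/def2-SVP in the gas phase wherever nothing else is named, with each barrier counted from the minimum at the reactant end of the path.

For the step at the geometry's own level we have a barrier in electronic energy above the minimum at the reactant end of the path at B3LYP-D3(BJ)/def2-SVP in the gas phase that comes to 58.3 kcal/mol. Between reactant and product the calculation finds a 0.5 kcal/mol reaction energy in electronic energy between the minima at the two ends of the path at B3LYP-D3(BJ)/def2-SVP in the gas phase.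

Next we take the second of our three levels. Here the single points give a barrier in electronic energy above the minimum at the reactant end of the path at B3LYP/def2-SVP//B3LYP-D3(BJ)/def2-SVP in the gas phase that comes to 58.4 kcal/mol. For the two ends of the path we get a 0.6 kcal/mol reaction energy in electronic energy between the minima at the two ends of the path at B3LYP/def2-SVP//B3LYP-D3(BJ)/def2-SVP in the gas phase. Against the geometry's own level, in electronic energy in the gas phase, the change from B3LYP-D3(BJ)/def2-SVP to B3LYP/def2-SVP//B3LYP-D3(BJ)/def2-SVP moves the barrier, counted from the minimum at the reactant end of the path, by 0.2 kcal/mol, which counts as about the same.

Then we turn to the remaining level, with another functional and another basis set in its name. The computed result is a barrier in electronic energy above the minimum at the reactant end of the path at M06-2X/def2-TZVP//B3LYP-D3(BJ)/def2-SVP in the gas phase that comes to 63.2 kcal/mol. The two minima are separated by a 0.8 kcal/mol reaction energy in electronic energy between the minima at the two ends of the path at M06-2X/def2-TZVP//B3LYP-D3(BJ)/def2-SVP in the gas phase. As for the shift, in electronic energy in the gas phase, the change from B3LYP-D3(BJ)/def2-SVP to M06-2X/def2-TZVP//B3LYP-D3(BJ)/def2-SVP raises the barrier, counted from the minimum at the reactant end of the path, by 5.0 kcal/mol.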